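The reactant `C[C@@H:1]1C[C:3](O)=[N:9][C:2]1=O` is a five-membered ring. C1 bears a methyl group and is joined on one side to the carbonyl carbon C2 and on the other, through a methylene group, to C3. C3 carries a hydroxyl group and is drawn with a double bond to N9, and N9 is in turn bonded to C2. In the product `C[C@@H:1]1C[C@:3]1(O)[N:9]=[C:2]=O` the ring has three members: C1, the methylene carbon and C3. The hydroxyl group remains on C3, the methyl group remains on C1, and N9, C2 and the oxygen on C2 now hang from C3 as an isocyanate group. Read from the drawings, C1-C3 forms and C1-C2 breaks. The C3-N9 bond drops to a single bond, while C2-N9 rises to a double bond. The reacting atoms C1, C2, N9 and C3 make up a ring of four atoms at the transition state.

From the structures alone, the forecaster pictured the step as a shift of C1 from C2 to C3. The forecaster reasoned that C1 must leave the carbonyl carbon before it can reach C3, so the lengthening of C1-C2 should begin ahead of the closing of C1-C3. It reasoned that the loss of delocalisation and the closing of a three-membered ring should make the step costly, and it expected a late transition state on those grounds. The forecaster thought that the migration of an alkyl carbon is a single motion, so the path should run in one stage. For the height of the barrier, the forecaster argued that cutting a ring bond with little support for the migrating carbon should place it beyond what thermal chemistry would tolerate.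

Two conventions are needed for following the path: what follows is electronic energy at B3LYP-D3(BJ)/def2-SVP in the gas phase wherever nothing else is named, with each barrier counted from the minimum at the reactant end of the path, and bond orders are Wiberg bond orders in the IAO basis. The place to look on the reactant side is the pair of bonds at C1: at 23% of the stretch of the path in which the bonds change the electronic energy at B3LYP-D3(BJ)/def2-SVP in the gas phase is 54.5 kcal/mol above the minimum at the reactant end of the path, with C1-C3 at 2.08 Å (bond order 0.07), C1-C2 at 1.87 Å (0.73). The next matter is the position of the summit, and here the transition state lies at 59% of the stretch of the path in which the bonds change. The climb to it comes out as a barrier of 72.9 kcal/mol in electronic energy above the minimum at the reactant end of the path at B3LYP-D3(BJ)/def2-SVP in the gas phase. A single-point evaluation on the same geometries yields a barrier of 74.1 kcal/mol in electronic energy above the minimum at the reactant end of the path at ωB97M-V/def2-TZVP//B3LYP-D3(BJ)/def2-SVP in the gas phase. Beyond the summit the same two bonds at C1 are again what to inspect, now near the product end of the stretch: at 98% of the stretch of the path in which the bonds change the electronic energy at B3LYP-D3(BJ)/def2-SVP in the gas phase is 57.3 kcal/mol above the minimum at the reactant end of the path, with C1-C3 at 1.68 Å (bond order 0.82), C1-C2 at 2.51 Å (0.02).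

What remains is the comparison with the reasoning from the structures. On the height, the blind forecast of 55.0 kcal/mol for the barrier in electronic energy above the minimum at the reactant end of the path at B3LYP-D3(BJ)/def2-SVP in the gas phase was 17.9 kcal/mol too low. The blind forecast that the transition state would be late does not hold: judged by how far the bond changes have come, the transition state is central. As to the number of stages, the forecast that the path would run in one stage holds: along the path the bonds change in one stage. Concerning the sequence of the two bonds at C1: the forecast that C1-C2 would change before C1-C3 along the path has the numbers leaning in its favour: they put C1-C2 ahead, though not by enough on every measure for a firm call.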